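The forecaster thought first of a flat five-membered oxygen ring that would have to close across itself. The reactant `C[c:7]1o[c:3](N)[cH:5][c:2]1N` carries a methyl group on C7, an amino group on C3 and another on C2, with the ring oxygen between C3 and C7. In the product `C[C@:7]12O[C@@:3]1(N)[CH:5]=[C:2]2N` the C3-C7 bond forms, so a three-membered ring of the oxygen, C3 and C7 shares an edge with a four-membered ring of C3, C5, C2 and C7.

How high would the climb be? The forecaster reasoned that the stabilization of the flat ring would be given up and that two small rings would have to be paid for. It reasoned that the amino groups and the methyl group would take something off the height, but that they could not make up for the cost of the bicyclic product. A very tall barrier was therefore expected.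

Where on the path would the saddle point lie? The forecaster argued that a step so costly in energy should have a transition state close to the product. The new bond was expected to be largely made there, and C3-C7 was expected to stand near a stretched single bond.

What does the geometry look like? The calculation finds that the path runs in one stage, and the saddle point has a single imaginary frequency of 469i cm-1. It gives a C3-C7 distance of 1.83 Å at the transition state, which can be set beside a C3-C7 distance of 1.47 Å at the product end of the path.

How far has the bonding changed at that point? Here by bond order is meant the Wiberg bond order in the IAO basis, by charge the IAO charge, at B3LYP-D3(BJ)/def2-SVP. The calculation gives C3-C7 with a bond order of 0.41 at the transition state, and C3-C7 stands at 40% of its change in bond order. Around the carbon frame it gives C3-C5 with a bond order of 0.99, C2-C5 with a bond order of 1.49 and C7-C2 with a bond order of 1.08.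

What happens to the charge on the two carbons that join? For C3 the calculation gives a charge of 0.29 e on C3 at the reactant end of the path and a charge of 0.43 e on C3 at the transition state. For C7 it gives a charge of 0.07 e on C7 at the reactant end of the path and a charge of -0.05 e on C7 at the transition state.

Now the energies can be asked for. As a convention, energies are given in electronic energy at ωB97M-V/def2-TZVP//B3LYP-D3(BJ)/def2-SVP in the gas phase, unless something else is named, and a barrier is counted from the minimum at the reactant end of the path. The calculation gives a barrier of 75.6 kcal/mol in electronic energy above the minimum at the reactant end of the path at ωB97M-V/def2-TZVP//B3LYP-D3(BJ)/def2-SVP in the gas phase. For the whole step it gives a reaction energy of 56.0 kcal/mol in electronic energy between the minima at the two ends of the path at ωB97M-V/def2-TZVP//B3LYP-D3(BJ)/def2-SVP in the gas phase.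

That leaves the three guesses, taken one at a time. On the height: the blind forecast of 72.0 kcal/mol for the barrier in electronic energy above the minimum at the reactant end of the path at ωB97M-V/def2-TZVP//B3LYP-D3(BJ)/def2-SVP in the gas phase came out 3.6 kcal/mol too low. On the new bond: the blind forecast of 2.05 Å for C3-C7 at the transition state came out 0.22 Å too long. On the place of the saddle point along the path: the blind forecast that the transition state would be late does not hold: the transition state is early.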